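At the reactant end of the path stands the left-hand structure of `FC(F)(F)c1ccc([N+:5](=[CH2:7])[CH-:9]/[CH:8]=[CH:1]\[CH3:10])cc1>>FC(F)(F)c1ccc([N:5]([CH3:7])/[CH:9]=[CH:8]\[CH:1]=[CH2:10])cc1`. N5 carries a formal positive charge and is bonded to three carbons: a carbon of the aryl ring, C7 by a double bond, and C9 by a single bond. C7 is a methylene carbon. C9 bears the formal negative charge and is joined to C8. C8 is double-bonded to C1, and C1 is bonded to the methyl carbon C10, which holds H10. The aryl ring bears a trifluoromethyl group para to N5.

As drawn, from left to right, this step is a [1,6] shift of hydrogen from a methyl group, cis to the dipole on the far carbon of the vinyl group, to the methylene end of a vinyl azomethine ylide, giving an N-methyl-1-aminodiene.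

The labels on the two sides of the arrow name the changes. H10-C10 breaks and H10-C7 forms. N5-C7 drops to a single bond, and C1-C8 drops to a single bond. C8-C9 rises to a double bond, and C10-C1 rises to a double bond. On the right-hand side the formal charges are gone: N5 is a neutral nitrogen bearing the aryl ring, the methyl group C7 and the chain C9, C8, C1, C10, which holds two double bonds. The atoms that link the carbon giving up H10 to the carbon taking it up are C1, C8, C9 and N5. What the drawing leaves open are the energies and the position of the transition state on the way.

Unless something else is named, barriers are counted from the minimum at the reactant end of the path and given in electronic energy, in the gas phase, at B3LYP-D3(BJ)/def2-SVP. Bond orders are Wiberg bond orders in the IAO basis. Along the path the bonds change in one stage. The atom to follow is H10, with its distances to C7 and C10. The point at 3% of the stretch of the path in which the bonds change has an electronic energy at B3LYP-D3(BJ)/def2-SVP in the gas phase of 0.9 kcal/mol above the minimum at the reactant end of the path, with 1.92 Å for H10-C7 (bond order 0.11), 1.14 Å for H10-C10 (0.83).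

Where does the transition state lie? The transition state lies at 32% of the stretch of the path in which the bonds change. What are the distances and bond orders of H10-C7 and H10-C10 at that place? The point at 32% of the stretch of the path in which the bonds change has an electronic energy at B3LYP-D3(BJ)/def2-SVP in the gas phase of 2.3 kcal/mol above the minimum at the reactant end of the path, with 1.58 Å for H10-C7 (bond order 0.30), 1.24 Å for H10-C10 (0.63). How high is this saddle point? The calculation gives a barrier of 2.3 kcal/mol at B3LYP-D3(BJ)/def2-SVP in the gas phase, in electronic energy, above the minimum at the reactant end of the path. Beside it stands a barrier of 4.9 kcal/mol at ωB97M-V/def2-TZVP//B3LYP-D3(BJ)/def2-SVP in the gas phase, in electronic energy, above the minimum at the reactant end of the path. How far has the change in bond order gone at the saddle point? The two forming and breaking bonds have made 28% of their change in bond order at the transition state, on average: by that measure (under 40% early, over 60% late) it is early; where it lies on the way, in per cent of the stretch, is another measure.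

The bonds to read next are H10-C7 and H10-C10. The point at 95% of the stretch of the path in which the bonds change has an electronic energy at B3LYP-D3(BJ)/def2-SVP in the gas phase of 21.9 kcal/mol below the minimum at the reactant end of the path, with 1.10 Å for H10-C7 (bond order 0.90), 1.99 Å for H10-C10 (0.04). The point at 95% of that stretch is not the path's end: its energy stands 5.6 kcal/mol above the minimum at the product end of the path. The step has a -27.5 kcal/mol reaction energy at B3LYP-D3(BJ)/def2-SVP in the gas phase, in electronic energy, between the minima at the two ends of the path.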